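`C[C:3](=[S:4])[O:8][c:9]1ccccc1F`

How much does it cost to carry the ring carbon C9 from O8 across to S4 in `C[C:3](=[S:4])[O:8][c:9]1ccccc1F>>C[C:3]([S:4][c:9]1ccccc1F)=[O:8]`?

As drawn, from left to right, this step is a 1,3 shift of an aryl group from oxygen to sulfur in O-aryl thiono compounds.

Which bonds have to change? As drawn, C9-S4 forms and C9-O8 breaks. At the other end of the molecule, O8-C3 rises to a double bond and C3-S4 drops to a single bond. C3 carries a methyl group and remains bonded to both O8 and S4 throughout the drawing. On the ring, fluorine stands on the carbon next to C9.

How far apart are the migrating carbon and its two neighbours at the saddle point? The optimised structure has 2.28 Å for C9-S4 and 1.85 Å for C9-O8 at the transition state. For scale, the path begins with a C9-O8 distance of 1.38 Å at the reactant end of the path and closes with a C9-S4 distance of 1.77 Å at the product end of the path.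

How far has each bond come on the way across? Bond orders are Wiberg bond orders in the IAO basis and charges are IAO charges, at B3LYP-D3(BJ)/def2-SVP. At the saddle point, the calculation shows a C9-S4 bond order of 0.54 at the transition state beside a C9-O8 bond order of 0.45. C9-S4 has covered 53% of the way to its product bond order, and C9-O8 has covered 54% of the way to its product bond order. C9-O8 and C9-S4 are about equally far along at the transition state, with a synchronicity of 0.99 at the transition state.

What has happened meanwhile around C3? That carbon has an O8-C3 bond order of 1.48 at the transition state and a C3-S4 bond order of 1.38.

Which of the two end atoms holds charge while the ring crosses? The path opens with -0.28 e on O8 at the reactant end of the path and -0.13 e on S4. The saddle point has -0.34 e on O8 at the transition state and -0.01 e on S4.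

Where does this point lie between reactant and product, and does anything interrupt the path? This is a central transition state, and the path runs in one stage.

That leaves the opening question, the height of the climb. Here, what follows is free energy (harmonic, 1 M) at ωB97X-D/def2-SVP on geometries from B3LYP-D3(BJ)/def2-SVP in the gas phase, with each barrier counted from the reactant at its lowest located minimum, wherever nothing else is named. The calculation gives a barrier that comes to 44.6 kcal/mol above the reactant at its lowest located minimum, in free energy (harmonic, 1 M) at ωB97X-D/def2-SVP//B3LYP-D3(BJ)/def2-SVP in the gas phase.

And where does the step end? The path closes with a reaction energy of -12.8 kcal/mol between the reactant and the product, each at its lowest located minimum, in free energy (harmonic, 1 M) at ωB97X-D/def2-SVP//B3LYP-D3(BJ)/def2-SVP in the gas phase.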